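`CO[C:7]([CH:3]=[CH2:1])=[CH2:8].CC/[CH:5]=[N:2]/C`

I start with the ring: six atoms, C1, C3, C7, C8, N2 and C5. The methoxy reaction as drawn is `CO[C:7]([CH:3]=[CH2:1])=[CH2:8].CC/[CH:5]=[N:2]/C>>CC[C@H:5]1[CH2:1][CH:3]=[C:7](OC)[CH2:8][N:2]1C`. The bromo reaction as drawn is `Br[C:7]([CH:3]=[CH2:1])=[CH2:8].CC/[CH:5]=[N:2]/C>>CC[C@H:5]1[CH2:1][CH:3]=[C:7](Br)[CH2:8][N:2]1C`. I read the drawing. C1-C5 forms and C8-N2 forms. C3-C7 rises to a double bond. C7-C8, C1-C3 and C5-N2 each drop to a single bond.

One thing differs between the two reactions: the group on C7. It is methoxy in one and bromo in the other. C7 is a ring atom, yet it gains no new bond. It sits next to C8, and C8 is one end of C8-N2. Its other ring neighbour, C3, gains no new bond either.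

What does the swap do to the barrier? What does it do at the transition state? I take the barrier now. Unless something else is named, an energy here is an electronic energy at ωB97M-V/def2-TZVP on geometries from B3LYP-D3(BJ)/def2-SVP in the gas phase and a barrier is counted from the separated molecules. Each member's transition state is the endo one; the exo paths are not compared here. In the calculation, going from the bromo member to the methoxy member raises the barrier in electronic energy above the separated molecules at ωB97M-V/def2-TZVP//B3LYP-D3(BJ)/def2-SVP in the gas phase by 6.0 kcal/mol, from 26.6 kcal/mol to 32.6 kcal/mol.

Now the transition states. By bond order is meant the Wiberg bond order in the IAO basis, by charge the IAO charge, at B3LYP-D3(BJ)/def2-SVP. The group stands next to C8. The bond to ask about now is C8-N2. What charge sits on its carbon end? The charge on C8 at the transition state of the bromo member, -0.19 e, is more positive than that at the transition state of the methoxy member, -0.26 e. And on its nitrogen end? The charge on N2 at the transition state of the bromo member, -0.25 e, is more positive than that at the transition state of the methoxy member, -0.28 e.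

I move on to C1-C5, across the ring. What charge sits on C1? The calculation has a charge of -0.31 e on C1 at the transition state of the bromo member beside a charge of -0.29 e on C1 at the transition state of the methoxy member. Next I check C5 and the progress of the two new bonds. The two members are about the same in the mean share of their change in bond order that the two forming bonds have made and the charge on C5, all at the transition state.

Where on the path does the transition state stand? The transition state is central in both members. Which new bond has come further in the methoxy member? At the transition state of the methoxy member, C1-C5 and C8-N2 are about equally far along. How evenly do the bonds change in each member? The synchronicity at the transition state of the methoxy member, 0.96, is larger than that at the transition state of the bromo member, 0.89.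

Where does each reaction end? The reaction energy in electronic energy between the separate, relaxed molecules of the two sides at ωB97M-V/def2-TZVP//B3LYP-D3(BJ)/def2-SVP in the gas phase for the bromo member, -34.1 kcal/mol, is lower than that for the methoxy member, -32.0 kcal/mol.

I go back to the barriers for one check. The barrier in electronic energy above the separated molecules at B3LYP-D3(BJ)/def2-SVP in the gas phase for the bromo member, 20.6 kcal/mol, is lower than that for the methoxy member, 26.0 kcal/mol.

Does the charge on C8 at the transition state go along with the barrier in this pair?

In this pair the lower barrier in electronic energy above the separated molecules at ωB97M-V/def2-TZVP//B3LYP-D3(BJ)/def2-SVP in the gas phase goes with the less negative charge on C8 at the transition state.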